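Here is what the forecaster had in front of it: `CC[c:2]1[n:6][n:1][cH:3][n:10][n:7]1.CO[C:4]#[CH:5]>>CC[C@:2]12[N:6]=[N:1][C@H:3]([N:10]=[N:7]1)[C:4](OC)=[CH:5]2`. The first thought went to the ring: the forecaster reasoned that its four nitrogens would pull density away from its two carbons. The ring should therefore be the electron-accepting component. The forecaster expected the alkyne to give, since the oxygen lone pair of its methoxy group would push density into the triple bond.

The step drawn here, read from left to right, is a Diels-Alder reaction of an azine with an alkyne. Partner A is `CC[c:2]1[n:6][n:1][cH:3][n:10][n:7]1`, which bears N1, C2, C3, N6, N7 and N10, and partner B is `[CH:5]#[C:4]OC`, which bears C4 and C5.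

Now read the labels with me. The ring of partner A has six atoms, four of them nitrogen. C2 carries the ethyl group and C3 a hydrogen. In partner B, C4 carries the methoxy group and C5 a hydrogen. Two bonds must form, C2-C5 and C3-C4. In the product, C5-C4 drops to a double bond, and N6-N1 and N7-N10 gain double-bond character. Each of those two nitrogen pairs bridges C2 and C3.

Which end of the alkyne should move in faster? The forecaster reasoned that the terminal carbon C5 would be the nucleophilic end. It judged that C4 would carry a partial positive charge from its oxygen. It thought that C3 would be a more electrophilic carbon than C2 with its weakly donating ethyl group. So C2-C5 should be the shorter of the two forming bonds at the transition state, and C3-C4 should lag well behind.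

And the height of the pass? The forecaster reasoned that a strong donor and a good acceptor would leave a small frontier gap, and that this should keep the barrier down. Where on the path should the transition state lie? The forecaster concluded that it should lie early, because the forming bonds would be long and little ring distortion would be needed.

Now you open the calculation. What does the saddle point look like? It carries a single imaginary frequency of 464i cm-1. The optimised structure has C2-C5 at 2.21 Å at the transition state. The forecast of 2.18 Å for C2-C5 proved 0.03 Å too short, which counts as a hit. For the bond from the oxygen-bearing carbon, you read C3-C4 at 2.18 Å. The forecast of 2.58 Å for C3-C4 proved 0.40 Å too long. Where do these two bonds end up? The path closes with C2-C5 at 1.50 Å at the product end of the path and C3-C4 at 1.49 Å.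

You need one definition for the next stretch: by bond order is meant the Wiberg bond order in the IAO basis, by charge the IAO charge, at B3LYP-D3(BJ)/def2-SVP. The saddle point shows C2-C5 with a bond order of 0.30 at the transition state and C3-C4 with a bond order of 0.29. In the same structure you find C5-C4 with a bond order of 2.38, N7-N10 with a bond order of 1.58 and C2-N7 with a bond order of 1.24. How far along is that? The two forming bonds have made 29% of their change in bond order on average. You can put the balance into one figure as well: the structure has a synchronicity of 0.99 at the transition state. The blind forecast that the transition state would be early holds: this is an early transition state. And how many stages are there? The path has a single stage.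

What passes between the molecules on the way up? Partner B has given up 0.06 e of charge at the transition state, and partner A has taken up 0.06 e of charge at the transition state. Now look at the frontier orbitals: the gap from the HOMO of partner B to the LUMO of partner A at B3LYP-D3(BJ)/def2-SVP, 3.6 eV, is smaller than the gap from the HOMO of partner A to the LUMO of partner B at B3LYP-D3(BJ)/def2-SVP, 7.8 eV.

Energies come next, and one convention covers them: unless something else is named, barriers are counted from the complex of the two partners and given in electronic energy, in the gas phase, at ωB97M-V/def2-TZVP//B3LYP-D3(BJ)/def2-SVP. What does it cost to distort the two molecules into the shape of the saddle point? The electronic distortion energy of partner A at B3LYP-D3(BJ)/def2-SVP in the gas phase, 16.6 kcal/mol, is larger than that of partner B, 10.8 kcal/mol. Against that cost stands an electronic interaction energy of -14.9 kcal/mol between the two distorted partners at the transition state at B3LYP-D3(BJ)/def2-SVP in the gas phase. Beyond the saddle point, the calculation arrives at a -43.4 kcal/mol reaction energy at ωB97M-V/def2-TZVP//B3LYP-D3(BJ)/def2-SVP in the gas phase, in electronic energy, between the minima at the two ends of the path.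

That leaves one question for you: how high is the barrier? On the geometries optimised at B3LYP-D3(BJ)/def2-SVP, the saddle point's and those of the minima on both sides, the barrier in electronic energy above the complex of the two partners in the gas phase comes to 19.8 kcal/mol at B3LYP-D3(BJ)/def2-SVP, 21.5 kcal/mol at M06-2X/def2-TZVP, 16.7 kcal/mol at PBE0-D3(BJ)/def2-TZVP, 23.5 kcal/mol at ωB97X-D/6-311+G(d,p) and 21.6 kcal/mol at ωB97M-V/def2-TZVP. The blind forecast of 17.0 kcal/mol for the barrier in electronic energy above the complex of the two partners at ωB97M-V/def2-TZVP//B3LYP-D3(BJ)/def2-SVP in the gas phase proved 4.6 kcal/mol too low.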